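`C1C[C:7](=[O+:6][O-:9])C1.CCCC[OH:5]>>CCCC[O:5][C:7]1([O:6][OH:9])CCC1`

`C1C[C:7](=[O+:6][O-:9])C1.C1COC(C[OH:5])O1>>C1C[C:7]([O:6][OH:9])([O:5]CC2OCCO2)C1`

The two reactions shown share their class: either one, taken from left to right as drawn, is an addition of the O-H bond of a single water or alcohol molecule across a carbonyl oxide, computed in the gas phase.

One group is swapped between the two drawings: the propyl member's alcohol carries a propyl group where the 1,3-dioxolan-2-yl member's alcohol carries a 1,3-dioxolan-2-yl group. In the 1,3-dioxolan-2-yl member, that group is attached through the ring carbon lying between its two ring oxygens. The left-hand side of each reaction has two molecules. One is the carbonyl oxide, built on a four-membered carbon ring, with ring atom C7 double-bonded to O6; O6 bears the positive charge and O9 the negative one. The other is the alcohol, whose hydroxyl is made up of O5 and H5. The right-hand side has one neutral molecule. Two new bonds appear there: C7-O5 forms, joining the alcohol's oxygen to the ring carbon, and O9-H5 forms, placing the hydrogen on the terminal oxygen. O5-H5 breaks, and C7-O6 drops to a single bond. The methylene carbon bonded to O5 carries the swapped group on both sides. So the group sits further off from the atoms whose bonds change, with that carbon in between.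

Reaction energies are ranked with their signs, the more negative being the lower, and not ranked at 1.0 kcal/mol or less apart; neither the level nor the medium changes: each number is a reaction energy at B3LYP-D3(BJ)/def2-SVP in the gas phase; the same structures, optimised at B3LYP-D3(BJ)/def2-SVP, are used for both kinds of energy, and the harmonic frequencies come from that level; both reaction energies are defined alike: the difference between the separate, relaxed molecules of the two sides, with the left-hand side subtracted; the zero-point-corrected energy of a molecule is its electronic energy together with what its harmonic vibrations hold at absolute zero.

The propyl member has a reaction energy of -51.5 kcal/mol in electronic energy, the 1,3-dioxolan-2-yl member one of -55.5 kcal/mol; the two differ by 4.0 kcal/mol, with the 1,3-dioxolan-2-yl member the lower.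

In the zero-point-corrected energy, -48.1 kcal/mol is computed as the reaction energy of the propyl member, -51.6 kcal/mol as that of the 1,3-dioxolan-2-yl member; the 1,3-dioxolan-2-yl member's reaction energy is the lower of the two, by 3.5 kcal/mol.

On paper, the 1,3-dioxolan-2-yl member's reaction forwards and the propyl member's backwards add up to an exchange, whose energy is the 1,3-dioxolan-2-yl member's reaction energy less the propyl member's.

Between electronic energy and the zero-point-corrected energy the shifts in reaction energy are +3.4 kcal/mol for the propyl member, +3.9 kcal/mol for the 1,3-dioxolan-2-yl member; with its sign, the difference is -4.0 kcal/mol before and -3.5 kcal/mol after the change, 0.5 kcal/mol apart.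

Within the class (156 counted pairs from 119 reactions), 0.3 kcal/mol is the median size of a difference's change, 3.7 kcal/mol that of a reaction energy's shift; in eight pairs out of ten the change is 1.0 kcal/mol or less; for the 99 pairs that can be ranked in electronic energy, the ranking in the zero-point-corrected energy is the same in 92, reversed in none and too close to call in 7; this pair is one of the pairs counted for the class.

For one more pair from the class, estimate the difference in the zero-point-corrected energy by the one in electronic energy; eight times out of ten the two lie within 1.0 kcal/mol; the lower member stays the lower in 92 of 99 pairs that can be ranked; a difference changes by 0.3 kcal/mol in the median, a reaction energy on its own shifts by 3.7 kcal/mol: at least twice as much; the accuracy of the harmonic treatment is not what these counts test.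

For this pair the rule is off by 0.5 kcal/mol, a miss within the 1.0 kcal/mol that covers eight pairs in ten; the ranking is the same both times: the 1,3-dioxolan-2-yl member lies lower in electronic energy and in the zero-point-corrected energy.

How often such an estimate holds was counted on some computed cases of the class; for further cases it may hold less often.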